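`[H]/N=[C:4]1\[C:7](=C)[C:8](=O)[CH2:3]1`

The bonds to be broken are C3-C8 and C4-C7, both in the ring of the labelled reactant: `[H]/N=[C:4]1\[C:7](=C)[C:8](=O)[CH2:3]1>>N=[C:4]=[CH2:3].C=[C:7]=[C:8]=O`. The steps of one class all share one pattern of changing bonds between the same elements; in this step two carbon-carbon bonds break and two carbon-carbon single bonds become double bonds; the members are steps that start from one molecule, taken from two public data sets and computed anew. Of a structure only the changing bonds, and which of them have an atom in common, decide on membership; 10 non-hydrogen atoms is the largest member's size. The starting molecule has a four-membered carbon ring, running C3, C4, C7, C8 and back to C3. C3 is the ring's methylene carbon and bears two hydrogens. C4 carries a double bond to the imine nitrogen, which bears one hydrogen. C7 carries a double bond to a methylene carbon outside the ring. C8 is a ketone carbon, with its double bond to oxygen. The two bonds to be broken stand opposite each other in the ring, so the ring is cut into two fragments of two ring carbons each: C3 with C4, and C7 with C8. Nothing has to be made between atoms that stand apart in the reactant. C3-C4 rises to a double bond, and C7-C8 rises to a double bond. The ring of reacting atoms at the saddle point has four atoms. What is new is two open-chain molecules with adjacent double bonds: `[CH2:3]=[C:4]=N`, where C4 now bears double bonds to C3 and to nitrogen, and `C=[C:7]=[C:8]=O`, where C7 bears double bonds to its methylene carbon and to C8, and C8 bears double bonds to C7 and to oxygen. B3LYP-D3(BJ)/def2-SVP, gas phase, for energies, geometries and harmonic frequencies alike; in this class one molecule passes through the saddle point, and both barriers count from the minimum at the reactant end of the path. Vibrations keep half a quantum each even at absolute zero: the zero-point energy; its change on the way to the saddle point goes into the barrier. A correction of -3.8 kcal/mol leads from this step's barrier of 62.3 kcal/mol in electronic energy to 58.5 kcal/mol with zero-point energy. 63 steps counted for the class: a median correction of -3.1 kcal/mol, four in five between -4.4 kcal/mol and -2.0 kcal/mol; this step's correction lies inside that range. An estimate for a further step of the class: its electronic barrier with 3.1 kcal/mol taken off, give or take 1.3 kcal/mol; at least four counted steps in five bear that out. What the median correction gives here, 59.2 kcal/mol, misses the computed 58.5 kcal/mol by 0.7 kcal/mol: inside the margin.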